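Look at the ring before anything else. The reactant `C/C=C(\C)[C:3]1(N)[O:7][O:1]1` is a ring of three atoms: the carbon C3 and the two oxygens O7 and O1. On C3 you find two further groups, an amino group and an alkenyl group that carries two methyl groups. The product `C/C=C(C)/[C:3](N)=[O+:7]\[O-:1]` has the same atoms in an open chain, with a formal positive charge on O7 and a formal negative charge on O1.

Which bonds must change? Only two are involved. C3-O1 breaks. C3-O7 rises to a double bond. The link between the two oxygens stays, no hydrogen moves, and the reacting atoms at the transition state form the same ring of three.

What would you expect from the drawing alone? A forecaster who saw only the structures reasoned that a single bond breaks and nothing else is made or broken, so the path should run through one transition state. The forecaster argued that the amino group would push its lone pair toward C3 and would stabilise the open product. To a smaller degree that help should also reach the transition state. The forecaster thought that the alkenyl group would spread the developing positive charge further, so both groups should bring the barrier down. As for the place of the transition state, the forecaster reasoned that the opening should cost little at the start and that the help from the amino group should arrive near the middle of the stretching. It therefore expected a transition state in the middle of the path.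

Now walk along the path with me. You need two conventions at this point. On energies, energies are given in electronic energy at B3LYP-D3(BJ)/def2-SVP in the gas phase, unless something else is named, and a barrier is counted from the minimum at the reactant end of the path. On bonding, the bond orders are of Wiberg's kind, in the IAO basis.

Keep your eye on the distance between C3 and O1 at the reactant end of the stretch. The calculation gives a clear starting picture: 2% into the stretch of the path in which the bonds change, the electronic energy at B3LYP-D3(BJ)/def2-SVP in the gas phase stands at 2.1 kcal/mol above the minimum at the reactant end of the path; C3-O1 is 1.44 Å long (bond order 0.83).

Where should you look next? Stay with the same bond and go to the other end of the stretch. The calculation finds that 97% into that stretch the energy stands at 24.9 kcal/mol; C3-O1 is 2.07 Å long (bond order 0.22).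

How many stages does the path have? On the shape of the path, the blind forecast that the path would run in one stage holds: the path runs in one stage.

Where does the transition state lie? According to the calculation, the transition state lies at 106% of the stretch of the path in which the bonds change. On its position, the blind forecast that the transition state would be central does not hold: judged by how far the bond changes have come, the transition state is late.

How high is the climb? At the top the calculation gives a barrier of 25.2 kcal/mol in electronic energy above the minimum at the reactant end of the path at B3LYP-D3(BJ)/def2-SVP in the gas phase. On the same geometries the second method gives a barrier of 27.8 kcal/mol in electronic energy above the minimum at the reactant end of the path at ωB97M-V/def2-TZVP//B3LYP-D3(BJ)/def2-SVP in the gas phase. On the height, the blind forecast of 16.0 kcal/mol for the barrier in electronic energy above the minimum at the reactant end of the path at B3LYP-D3(BJ)/def2-SVP in the gas phase came out 9.2 kcal/mol too low.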